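Which bonds have to be made and broken, label by label, in `Clc1ccc([C:6]#[N+:2][S-:9])cc1.C/[CH:3]=[CH:7]\C=O>>C[C@@H:3]1[S:9][N:2]=[C:6](c2ccc(Cl)cc2)[C@@H:7]1C=O`? The step drawn here, read from left to right, is a 1,3-dipolar cycloaddition of a nitrile sulfide to an alkene. Two bonds have to be made: C6-C7 and S9-C3. Is any bond broken outright? No: no atom leaves, and every atom of the two reactants stands in the product. Two further bonds change their order. C6-N2 is drawn as a triple bond in the reactant and as a double bond in the product, and C7-C3 drops to a single bond.

What are you looking at on the left? The nitrile sulfide is a chain of C6, N2 and S9, with a para-chlorophenyl group on C6. As drawn, N2 carries a formal positive charge and S9 a formal negative charge. And on the right? C3 and C7 are the two carbons of the alkene. C3 bears a methyl group and one hydrogen, C7 bears a formyl group and one hydrogen, and the methyl and formyl groups are drawn on the same side of the double bond.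

Which end meets which? C6, the carbon with the aryl group, meets C7, the carbon with the formyl group, and S9 meets C3, the carbon with the methyl group.

What is new in the product? You now have a neutral five-membered ring of C3, S9, N2, C6 and C7. S9 bears N2 and C3, N2 is doubly bonded to C6, and C6 bears the aryl group and C7. C7 and C3 are stereocentres, each with its hydrogen and with its formyl or methyl group.

Electronic energies in the gas phase, barriers from the separated molecules; both levels on geometries from B3LYP-D3(BJ)/def2-SVP. From B3LYP-D3(BJ)/def2-SVP to B3LYP-D3(BJ)/def2-TZVP this step's barrier goes from 2.3 kcal/mol to 4.2 kcal/mol: by +1.9 kcal/mol. The class's own record, 462 steps computed alike: a median move of +3.0 kcal/mol, eight of ten from +2.2 kcal/mol to +4.2 kcal/mol: this step lies under the lower end of that span. Add the class's median to a barrier at B3LYP-D3(BJ)/def2-SVP: in eight of ten or more of these steps the sum lay within 1.2 kcal/mol of the barrier at B3LYP-D3(BJ)/def2-TZVP; on a next step of the class allow for as much. On this step itself 2.3 kcal/mol with the median added gives 5.3 kcal/mol, 1.1 kcal/mol from the 4.2 kcal/mol at B3LYP-D3(BJ)/def2-TZVP: within that allowance; that allowance is the span's longer side: a step can lie beyond the nearer end of the span and within the allowance; without the median added the miss is 1.9 kcal/mol; this step is itself among the 462 steps counted.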